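The question is how high the barrier of the step `CO[C:9](/[CH:2]=[CH:1]/COC[CH:5]=[CH2:8])=[CH2:4]>>CO[C:9]1=[CH:2][C@@H:1]2COC[C@H:5]2[CH2:8][CH2:4]1` stands, how long the two new bonds are at the transition state, and how far along the path that transition state lies.

The forecaster pictured the four carbons C4, C9, C2 and C1 as a diene and the terminal alkene of C5 and C8 as its partner. As drawn, from left to right, this step is an intramolecular Diels-Alder reaction. In the drawing, C1 and C5 are linked through a carbon, an oxygen and a carbon, and C9 carries the methoxy group. Two bonds form, C1-C5 and C4-C8. In the same step C2-C9 rises to a double bond, while C1-C2, C9-C4 and C5-C8 each drop to a single bond. The product as drawn holds a six-membered carbon ring fused to a five-membered ring that contains the oxygen. The saddle point studied here has a trans ring fusion.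

The forecaster thought that the alkene was unactivated and would offer little electronic push. It reasoned that the methoxy group on C9 would raise the diene in energy and help somewhat. The forecaster argued that the short tether would exact a price of its own. It expected the trans fusion to cost more than the cis one, and it concluded that the barrier would carry that extra cost.

The forecaster reasoned that the tether would force C1 and C5 close together, so C1-C5 should be the more advanced of the new bonds. The forecaster thought that C4-C8 would lag a little, since it would have no geometric constraint and the donor on C9 would push electron density toward C4. The forecaster judged that neither new bond would be very short and that the diene would be only partly flattened, so the transition state should be central.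

The calculation locates a saddle point with a single imaginary frequency of 490i cm-1. Of the stretching of the two forming bonds in the imaginary mode, C1-C5 makes up 43%. Along the path the bonds change in one stage.

How close are the reacting carbons at the saddle point? The optimised structure has C1-C5 at 2.16 Å at the transition state, and the forecast of 2.15 Å for C1-C5 turned out 0.01 Å too short, which counts as a hit. At the other new bond the calculation shows C4-C8 at 2.29 Å. The forecast of 2.40 Å for C4-C8 turned out 0.11 Å too long, which counts as a hit. The path ends with C1-C5 at 1.53 Å at the product end of the path and C4-C8 at 1.54 Å.

What do these distances amount to in terms of bonding? The charges are IAO charges and the bond orders are of Wiberg's kind, in the IAO basis, at B3LYP-D3(BJ)/def2-SVP. The saddle point carries C1-C5 with a bond order of 0.36 at the transition state and C4-C8 with a bond order of 0.38. Along the chain of the diene the calculation shows C2-C9 with a bond order of 1.31, C1-C2 with a bond order of 1.48 and C9-C4 with a bond order of 1.44. The alkene partner comes with C5-C8 with a bond order of 1.50.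

How far along the path does this structure lie? On average the two forming bonds stand at 37% of their change in bond order, at a synchronicity of 0.99 at the transition state. The blind forecast that the transition state would be central does not hold: the transition state is early.

Energy is the remaining question. For the energies, the setting, unless another is named: electronic energy, ωB97M-V/def2-TZVP//B3LYP-D3(BJ)/def2-SVP, the gas phase, with a barrier measured from the minimum at the reactant end of the path. The step as a whole comes to a reaction energy of -36.8 kcal/mol at ωB97M-V/def2-TZVP//B3LYP-D3(BJ)/def2-SVP in the gas phase, in electronic energy, between the minima at the two ends of the path. Does a continuum medium move the climb? The barrier, counted from the reactant at its lowest located minimum, moves by 0.6 kcal/mol on the way from the gas phase into the SMD (solvation model based on density) continuum model of acetonitrile, at B3LYP-D3(BJ)/def2-SVP, in electronic energy: the two values count as about the same. For the other solvent, the barrier, counted from the reactant at its lowest located minimum, moves by 0.4 kcal/mol on the way from the gas phase into the SMD (solvation model based on density) continuum model of toluene, at B3LYP-D3(BJ)/def2-SVP, in electronic energy: the two values count as about the same. As for the height of the climb, keeping the structures of the saddle point and of the minima on both sides as B3LYP-D3(BJ)/def2-SVP gave them, the barrier in electronic energy above the minimum at the reactant end of the path in the gas phase is 21.0 kcal/mol at B3LYP-D3(BJ)/def2-SVP, 25.8 kcal/mol at B3LYP/6-31G(d), 18.0 kcal/mol at PBE0-D3(BJ)/def2-SVP, 19.6 kcal/mol at PBE0-D3(BJ)/def2-TZVP and 26.2 kcal/mol at ωB97M-V/def2-TZVP. The blind forecast of 28.0 kcal/mol for the barrier in electronic energy above the minimum at the reactant end of the path at ωB97M-V/def2-TZVP//B3LYP-D3(BJ)/def2-SVP in the gas phase turned out 1.8 kcal/mol too high, which counts as a hit.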